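`C/[C:3](=C\c1ccc(NC(=O)Nc2ccc(Cl)c(C(F)(F)F)c2)cc1)[C:2](=O)[N:9]1[CH2:4][C@H:1]([CH3:5])[O:7][C@H:8]([CH3:6])[CH2:10]1`

Around the moving ring sit a methyl group on C1, a methyl group on C8 and, on N9, the carbonyl carbon C2, whose other bond runs to the alkene carbon C3; that carbon carries a further methyl group and leads through its alkene partner to a benzene ring bearing a urea, whose far nitrogen holds a benzene ring with chlorine and trifluoromethyl groups. The whole molecule is `C/[C:3](=C\c1ccc(NC(=O)Nc2ccc(Cl)c(C(F)(F)F)c2)cc1)[C:2](=O)[N:9]1[CH2:4][C@H:1]([CH3:5])[O:7][C@H:8]([CH3:6])[CH2:10]1`. The calculation used OrbMol v2, a neural network potential. The moving part, C10-C8-O7-C1-C4-N9, is the whole ring, with O7 and N9 facing each other across it. What happens here is a morpholine ring leaving its chair.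

Before any calculation, the forecaster took the starting chair as the favourable form, a deep minimum, with the methyl groups on C1 and C8 cis to each other beside O7 and nothing crowding them. Leaving it, the forecaster reasoned, means passing through a region where several ring torsions approach eclipsing, and around O7 that cost should be milder than in a plain carbocycle, the carbon-oxygen bonds being short and the oxygen carrying no hydrogen. At N9 the forecaster saw a different picture: the lone pair is delocalised into the carbonyl at C2, the ring is already flattened at that corner, and this should help the distortion a little, while the need to keep the amide conjugated should resist any strong pyramidalisation. The forecaster judged the strain of C4 and C10 against the carbonyl oxygen and the alkenyl group at C3 to change little during the motion, and treated the remote aryl urea as a spectator. In the twist-boat, the forecaster supposed, at least one methyl group is pushed towards a pseudo-axial or flagpole-like position, and that penalty should offset the easing from the heteroatoms. The forecast therefore settled on a barrier about equal to that of the parent carbocycle, with the twist-boat lying well above the chair and only a small return barrier.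

Along the path from the chair every bond stays in place, with the methyl groups on C1 and C8 and the acyl group on N9 riding on the moving ring. The two minima are a chair and a twist-boat. C6 on C8 is equatorial and C5 on C1 is equatorial in the starting chair. The total pucker of the ring is 0.55 Å in the chair, 0.56 Å at the transition state and 0.69 Å in the twist-boat. The amide link at N9 takes part as well. The tilt about C2-N9, counted from flat, is about 30° at the transition state. The measure is electronic energy in the gas phase, the zero the starting form. On this scale the step carries an 11.0 kcal/mol barrier. Only one starting conformer was followed. The guess for the barrier, 10.5 kcal/mol, lay 0.5 kcal/mol too low. The step ends 8.9 kcal/mol above its start. The guess for end minus start, 6.2 kcal/mol, lay 2.7 kcal/mol too low. Other ways out of this chair, and the other chair, were not computed. The twist-boat is held by a return barrier of 2.1 kcal/mol. The potential imitates ωB97M-V/def2-TZVPD.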